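Bonds to make in `COC/[CH:6]=[N+:3]1\CCC(=O)[N-:4]1.C[CH:7]=[O:2]>>COC[C@@H:6]1[N:3]2CCC(=O)[N:4]2[O:2][C@H:7]1C`: C6-C7 and N4-O2. Nothing has to break outright. C6-N3 drops to a single bond, and C7-O2 drops to a single bond. Reading the left side: C6 carries a hydrogen and the methoxymethyl group and is double-bonded to N3, which bears the formal plus charge. N4 bears the formal minus charge and is attached to the ring carbonyl carbon. N3 and N4 are neighbours in a five-membered ring. In the aldehyde, C7 carries a hydrogen and a methyl group. Once C6 is joined to C7 and N4 to O2, a new five-membered ring closes, made up of C6, N3, N4, O2 and C7. As drawn, from left to right, this step is a 1,3-dipolar cycloaddition of an azomethine imine to a carbonyl group. This way round is one of two ways in which these two partners could add; calculation alone does not settle which way such partners take in an experiment.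

Note to self on where the structures come from: the saddle point, of exo shape, and the minima on both sides were optimised at B3LYP-D3(BJ)/def2-SVP, and each other level here is a single point on those structures. Open questions: how high is the barrier, what does the reaction energy come to, and how far do those numbers differ from level to level? Unless something else is named, an energy here is an electronic energy at B3LYP-D3(BJ)/def2-SVP in the gas phase and a barrier is counted from the separated molecules.

For the climb to the exo saddle point, the calculation finds a 17.3 kcal/mol barrier above the separated molecules, in electronic energy at B3LYP-D3(BJ)/def2-SVP in the gas phase. The whole step carries a reaction energy that comes to 8.2 kcal/mol between the separate, relaxed molecules of the two sides, in electronic energy at B3LYP-D3(BJ)/def2-SVP in the gas phase.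

Now the single points, beginning with M06-2X/6-311+G(d,p). For the saddle point, this treatment yields a 20.5 kcal/mol barrier above the separated molecules, in electronic energy at M06-2X/6-311+G(d,p)//B3LYP-D3(BJ)/def2-SVP in the gas phase. The two ends of the step come out with a reaction energy that comes to 4.0 kcal/mol between the separate, relaxed molecules of the two sides, in electronic energy at M06-2X/6-311+G(d,p)//B3LYP-D3(BJ)/def2-SVP in the gas phase. Against the geometry's own level, going from B3LYP-D3(BJ)/def2-SVP to M06-2X/6-311+G(d,p)//B3LYP-D3(BJ)/def2-SVP, in electronic energy in the gas phase, raises the barrier, counted from the separated molecules, by 3.2 kcal/mol.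

Then ωB97X-D/def2-TZVP. Here the saddle point comes with a 21.4 kcal/mol barrier above the separated molecules, in electronic energy at ωB97X-D/def2-TZVP//B3LYP-D3(BJ)/def2-SVP in the gas phase. For the two ends of the step, the single points deliver a reaction energy that comes to 6.4 kcal/mol between the separate, relaxed molecules of the two sides, in electronic energy at ωB97X-D/def2-TZVP//B3LYP-D3(BJ)/def2-SVP in the gas phase. Against the geometry's own level once more, going from B3LYP-D3(BJ)/def2-SVP to ωB97X-D/def2-TZVP//B3LYP-D3(BJ)/def2-SVP, in electronic energy in the gas phase, raises the barrier, counted from the separated molecules, by 4.1 kcal/mol.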